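`C/[N+:9]([CH2-:8])=[CH:1]/C#N.C1CC1[CH:7]=[CH2:5]>>C[N:9]1[CH2:8][CH2:5][C@@H:7](C2CC2)[C@@H:1]1C#N`

`C/[N+:9]([CH2-:8])=[CH:1]/C#N.COC[CH:7]=[CH2:5]>>COC[C@@H:7]1[C@@H:1](C#N)[N:9](C)[CH2:8][CH2:5]1`

One class holds both reactions shown: taken from left to right as drawn, either one is a 1,3-dipolar cycloaddition of an azomethine ylide to an alkene.

The cyclopropyl member and the methoxymethyl member share one left-hand partner, the azomethine ylide, in which N9 carries a methyl group, a methylene end C8 with the formal negative charge, and a double bond to C1, which bears the cyano group. The second left-hand partner in each member is a terminal alkene, with C5 as its unsubstituted methylene end and C7 as the substituted carbon. The right-hand side of each member is a single molecule, a saturated five-membered ring of one nitrogen and four carbons, with no formal charges. Two bonds form in both reactions: C1-C7 and C8-C5. The C7-C5 double bond drops to a single bond, and the carbon-nitrogen double bond of the ylide is single on the right-hand side; no bond is gone entirely. The changed group stands on C7. In the cyclopropyl member it is a three-membered carbon ring joined to C7 through one ring carbon; in the methoxymethyl member it is a methylene carbon joined to C7 and carrying the methoxy group. On the left-hand side C7 is an alkene carbon; on the right-hand side it is a ring atom bonded to C1 and C5, and in both places the group stands directly on an atom whose bonds change, with none of its own bonds changing.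

Right-hand side less left-hand side, taken between the separate, relaxed molecules of the two sides: that is either member's reaction energy; lower means more negative or less positive, and a lower member is named only where the two differ by more than 1.0 kcal/mol; neither the kind of energy nor the medium changes: each number is an electronic reaction energy in the gas phase; the four numbers rest on the structures optimised at B3LYP-D3(BJ)/def2-SVP. Taken at M06-2X/def2-TZVP, the reaction energy is -59.6 kcal/mol in the cyclopropyl member's case and -62.6 kcal/mol in the methoxymethyl member's; the difference comes to 3.0 kcal/mol, and the lower value belongs to the methoxymethyl member. At ωB97M-V/def2-TZVP the reaction energy of the cyclopropyl member is -64.1 kcal/mol and that of the methoxymethyl member -66.8 kcal/mol: a difference of 2.7 kcal/mol, and the methoxymethyl member lies lower. Run the methoxymethyl member's reaction forwards and the cyclopropyl member's backwards, on paper: the energy of that exchange is the methoxymethyl member's reaction energy less the cyclopropyl member's. Putting ωB97M-V/def2-TZVP in place of M06-2X/def2-TZVP shifts the cyclopropyl member's reaction energy by -4.5 kcal/mol and the methoxymethyl member's by -4.2 kcal/mol; the difference between the two changes by 0.3 kcal/mol, from -3.0 kcal/mol to -2.7 kcal/mol. Within the class (381 counted pairs from 354 reactions), the median shift of a reaction energy is 4.5 kcal/mol in size, the median change of a difference 0.3 kcal/mol; eight in ten differences change by 0.7 kcal/mol or less; for the 293 pairs that can be ranked at M06-2X/def2-TZVP, the ranking at ωB97M-V/def2-TZVP is the same in 272, reversed in none and too close to call in 21; this pair was itself counted. If the pair is a new one of this class, the difference at ωB97M-V/def2-TZVP can be put equal to the one at M06-2X/def2-TZVP, a rule that is off by 0.7 kcal/mol or less eight times out of ten; the ranking is kept in 272 of 293 ranked pairs; one reaction energy alone shifts by 4.5 kcal/mol in the median, at least double the 0.3 kcal/mol of a difference; the accuracy of either level is not what these counts test. The rule, applied to this pair, misses by 0.3 kcal/mol, within the 0.7 kcal/mol allowed; at M06-2X/def2-TZVP as at ωB97M-V/def2-TZVP, the lower reaction energy belongs to the methoxymethyl member.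

How often such an estimate holds was counted on some computed cases of the class; for further cases it may hold less often.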